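In `[H]/N=[C:8]1/C[C:5](N)=[N:9][O:7]1>>[H]/N=[C:8]1/C[C:5]2(N)[N:9]1[O:7]2`, C8-N9 and C5-O7 have to be made and C8-O7 has to be broken. The steps of one class all share one pattern of changing bonds between the same elements; in this step a carbon-nitrogen bond forms, a carbon-oxygen bond forms, a carbon-oxygen bond breaks and a carbon-nitrogen double bond becomes a single bond; the members are steps that start from one molecule, taken from a public data set and computed anew. In the steps of one class the same bonds change and the same ones share an atom; the members have at most 9 non-hydrogen atoms. The reactant is one molecule built on a five-membered ring of O7, C8, a methylene carbon, C5 and N9. C8 is bonded to O7 and the methylene carbon and carries an exocyclic imine group whose nitrogen bears one hydrogen. C5 is bonded to the methylene carbon, carries an amino group and stands in a double bond to N9, and N9 is bonded to O7. Each new bond joins two atoms with a common ring neighbour: O7 lies between C8 and N9, and N9 lies between C5 and O7. C8 exchanges O7 for N9 as a bonding partner; C5 gains O7, and C5-N9 drops to a single bond. The product is bicyclic: a three-membered ring of C5, N9 and O7 shares the C5-N9 bond with a four-membered ring of C5, N9, C8 and the methylene carbon. C5 now bears four single bonds, to the methylene carbon, the amino nitrogen, N9 and O7, and N9 is bonded to three ring atoms, C5, C8 and O7. Gas phase, electronic energies, barriers from the minimum at the reactant end of the path; the geometries come from B3LYP-D3(BJ)/def2-SVP. +0.6 kcal/mol: by so much this step's barrier moves from B3LYP/def2-SVP, 92.6 kcal/mol, to B3LYP-D3(BJ)/def2-SVP, 93.2 kcal/mol. The class's own record, 74 steps computed alike: a median move of -0.4 kcal/mol, eight of ten from -1.6 kcal/mol to +0.2 kcal/mol: this step lies over the upper end of that span. In the median the class hardly moves, by -0.4 kcal/mol: what matters is the allowance; what carries over to a next step computed alike is the barrier at B3LYP/def2-SVP plus the class's median, with an allowance of 1.2 kcal/mol, as an estimate of the barrier at B3LYP-D3(BJ)/def2-SVP: in the class itself that held for eight of ten or more of the steps. This step's own barriers, 92.6 kcal/mol at B3LYP/def2-SVP and 93.2 kcal/mol at B3LYP-D3(BJ)/def2-SVP, differ by 0.6 kcal/mol; the sum with the median, 92.2 kcal/mol, is 1.0 kcal/mol off, within the allowance; here the barrier at B3LYP/def2-SVP taken as it is lies nearer than the sum; the allowance is the longer of the span's two sides from the median, so a step beyond the end nearer the median can still lie within the allowance. This step belongs to the 74 steps counted.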